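A: Start with the drawn reactant, `C[C:1](=O)[CH2:9]N/[CH:4]=[CH:5]\O`. C1 is the ketone carbon: it bears a methyl group and the carbonyl oxygen, and it is bonded to the methylene C9. C9 hangs on the nitrogen. On the other side of that nitrogen stands C4, doubly bonded to C5, and C5 bears the hydroxyl group.

B: And the change itself?

A: The whole step is `C[C:1](=O)[CH2:9]N/[CH:4]=[CH:5]\O>>C[C:1](=O)[C@H:5](O)[C@@H:4]1N[CH2:9]1`. C9-C4 forms and C1-C5 forms. C9-C1 breaks. C5-C4 drops to a single bond. The acetyl unit moves from C9 to C5, while C9, the nitrogen and C4 end up as a three-membered ring in the product.

B: Where is the fork, if the bonds are identical?

A: The drawings do not show one: both paths make and break the same bonds. Path 2 ends at `C[C:1](=O)[C@H:5](O)[C@H:4]1[CH2:9]N1`, drawn with both new stereocentres, C4 and C5, specified. Path 1 ends at `CC(=O)C(O)C1CN1`, the same connectivity drawn with no configuration given, so the drawing does not tell whether the products differ. Since the reactant is achiral, the reaction gives both enantiomers, and the hand drawn cannot explain any gap between the paths' numbers. In each path the reacting atoms form a ring of four atoms at the transition state.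

B: What would one say from the structures alone?

A: The forecaster reasoned that the two paths should differ only in how the groups around the reacting core are oriented. It pictured two arrangements, in which the hydroxyl on C5 would lie either toward the carbonyl oxygen or toward the methyl group. The forecaster thought that a contact between the hydroxyl hydrogen and the carbonyl oxygen would stabilise one arrangement. The forecaster assumed that this arrangement would belong to path 2. The forecaster expected that path 2 would have the lower barrier.

B: Then we need energies. State the convention.

A: For the energies, what follows is electronic energy at ωB97M-V/def2-TZVP on geometries from B3LYP-D3(BJ)/def2-SVP in the gas phase wherever nothing else is named, with each barrier counted from the minimum at the reactant end of the path. On the barriers, the blind forecast that path 2 would have the lower barrier does not hold: the barrier in electronic energy above the minimum at the reactant end of the path at ωB97M-V/def2-TZVP//B3LYP-D3(BJ)/def2-SVP in the gas phase on path 1, 82.4 kcal/mol, and that on path 2, 82.5 kcal/mol, are about the same.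

B: How wide is the gap?

A: Set side by side, the barrier in electronic energy above the minimum at the reactant end of the path at ωB97M-V/def2-TZVP//B3LYP-D3(BJ)/def2-SVP in the gas phase of path 2 and that of path 1 lie 0.1 kcal/mol apart, which counts as about the same. As a ranking, path 1 and path 2 lie too close to name a winner.

B: What about the geometry's own level?

A: There the calculation gives an 83.3 kcal/mol barrier in electronic energy above the minimum at the reactant end of the path at B3LYP-D3(BJ)/def2-SVP in the gas phase on path 2. The other member shows an 83.3 kcal/mol barrier in electronic energy above the minimum at the reactant end of the path at B3LYP-D3(BJ)/def2-SVP in the gas phase on path 1.

B: And the two ends of each path?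

A: For the products, the reaction energy in electronic energy between the minima at the two ends of the path at ωB97M-V/def2-TZVP//B3LYP-D3(BJ)/def2-SVP in the gas phase on path 1, 7.7 kcal/mol, and that on path 2, 7.7 kcal/mol, are about the same.

B: Now inside the transition states. What do your bond measures mean?

A: Here bond orders are Wiberg bond orders in the IAO basis and charges are IAO charges, at B3LYP-D3(BJ)/def2-SVP. By these measures, the transition state is central in both paths.

B: Which bond is how far along on path 2?

A: In the computed saddle point, at the transition state of path 2, C9-C4 is less advanced than C1-C5, and C1-C5 and C9-C1 are about equally far along at the transition state of path 2.

B: And on path 1?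

A: At the transition state of path 1, C9-C4 is less advanced than C1-C5, and C1-C5 and C9-C1 are about equally far along at the transition state of path 1.

B: Does anything in bonding or charge set the two apart?

A: Across the reacting atoms, the two paths are about the same in the share of its change in bond order that C9-C4 has made, the share of its change in bond order that C1-C5 has made, the share of its change in bond order that C9-C1 has made, the charge on C9, the charge on C1, the charge on C5 and the charge on C4, all at the transition state.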